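`C/[N:8]=[N+:5](\C)[N-:3]C1CCC1.FC(F)(F)[C:7]#[CH:9]>>C[N:8]1[N:5](C)[N:3](C2CCC2)[CH:9]=[C:7]1C(F)(F)F`

`C/[N:8]=[N+:5](\C)[N-:3]c1ccccc1.FC(F)(F)[C:7]#[CH:9]>>C[N:8]1[N:5](C)[N:3](c2ccccc2)[CH:9]=[C:7]1C(F)(F)F`

One class holds both reactions shown: taken from left to right as drawn, either one is a 1,3-dipolar cycloaddition of an azimine to an alkyne.

The cyclobutyl member and the phenyl member share the same alkyne, the same chain of three nitrogens and the same atom labels. On the left-hand side of each stand two separate molecules. One is the azimine, an open chain N8, N5, N3: N8 bears a methyl group and is double-bonded to N5, N5 bears a second methyl group and a formal positive charge, and N3 bears a formal negative charge. The other is the alkyne, with a triple bond C7-C9; C7 bears the trifluoromethyl group and C9 a hydrogen. On the right-hand side of each stands one molecule, a five-membered ring of N8, N5, N3, C9 and C7, with neither formal charge left. Two bonds form: N8-C7 and N3-C9. N8-N5 drops to a single bond, and C7-C9 drops to a double bond. No link between two atoms is gone on the right-hand side.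

The one group that differs sits on N3. In the cyclobutyl member N3 carries a four-membered carbon ring, in the phenyl member a phenyl ring, each joined through one ring carbon. On the left-hand side that group stands on the negatively charged end of the chain. On the right-hand side it stands on the ring nitrogen that holds the new bond N3-C9, so on both sides it sits directly on an atom whose bonds change.

Reactants and products keep the structures optimised at B3LYP-D3(BJ)/def2-SVP, at whichever level their energy is computed; lower means further towards the negative; at 1.0 kcal/mol or less apart, two reaction energies are too close to call; for both members the reaction energy is taken between the separate, relaxed molecules of the two sides, right-hand side less left-hand side; gas phase and electronic energy are common to the four reaction energies.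

At M06-2X/def2-TZVP the reaction energy of the cyclobutyl member is -59.6 kcal/mol and that of the phenyl member -61.4 kcal/mol, so that the phenyl member lies 1.8 kcal/mol lower.

The cyclobutyl member's reaction energy at ωB97M-V/def2-TZVP amounts to -61.7 kcal/mol, the phenyl member's to -64.0 kcal/mol; the two differ by 2.3 kcal/mol, with the phenyl member the lower.

Subtracting the cyclobutyl member's reaction energy from the phenyl member's gives the energy of a formal exchange: the phenyl member's reaction forwards, the cyclobutyl member's backwards.

From M06-2X/def2-TZVP to ωB97M-V/def2-TZVP, -2.1 kcal/mol is the shift of the cyclobutyl member's reaction energy and -2.6 kcal/mol that of the phenyl member's; the difference between the two changes by 0.5 kcal/mol, from -1.8 kcal/mol to -2.3 kcal/mol.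

The count for this class covers 570 pairs built from 377 reactions: the median sizes are 2.8 kcal/mol for the shift of a reaction energy and 0.3 kcal/mol for the change of a difference; in eight pairs out of ten the change stays at 0.7 kcal/mol or less; of 473 pairs with a lower member at M06-2X/def2-TZVP, that member is still the lower at ωB97M-V/def2-TZVP in 444, the other one in none, and the call is too close in 29; that count includes this pair.

In the case of one more pair from this class, estimate the difference at ωB97M-V/def2-TZVP by the one at M06-2X/def2-TZVP; eight times out of ten the two lie within 0.7 kcal/mol; the ranking is kept in 444 of 473 ranked pairs; for a single reaction energy the median shift is 2.8 kcal/mol, two times the difference's 0.3 kcal/mol or more; the accuracy of either level is not what these counts test.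

Held against that rule, this pair's difference changes by 0.5 kcal/mol, within the rule's 0.7 kcal/mol; the ranking is the same both times: the phenyl member lies lower at M06-2X/def2-TZVP and at ωB97M-V/def2-TZVP.

How often such an estimate holds was counted on some computed cases of the class; for further cases it may hold less often.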